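I start with what is drawn. The reactant is `CCC[C@@H:5]([CH:2]=[CH2:6])[O:4][C:3](OC)=[CH2:8]`. C5 carries a propyl chain, the vinyl group made of C2 and C6, and the oxygen O4. O4 leads on to C3, which bears a methoxy group and the terminal methylene C8. The product is `CCC/[CH:5]=[CH:2]\[CH2:6][CH2:8][C:3](OC)=[O:4]`.

Now the bonds. C8-C6 forms. O4-C5 breaks. C3-O4 rises to a double bond, and so does C5-C2. C8-C3 drops to a single bond, and C2-C6 drops to a single bond too. The reacting atoms form a ring of six atoms at the saddle point, in a chair.

How high is the climb? The forecaster reasoned that the methoxy group on C3 would ease the cleavage at oxygen. It reasoned that the propyl group, by making C5 secondary, should help as well. The forecaster concluded that the barrier should lie somewhat below that of a plain allyl vinyl ether.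

How far down does the step end? The forecaster argued that a weak carbon-oxygen single bond and a carbon-carbon pi bond would be traded for an ester carbonyl and a carbon-carbon single bond. It thought that the alkoxy oxygen would stabilise the ester further. A strong release of energy was expected.

I fix the convention now: unless something else is named, an energy here is an electronic energy at ωB97M-V/def2-TZVP on geometries from B3LYP-D3(BJ)/def2-SVP in the gas phase, and a barrier is counted from the reactant at its lowest located minimum.

For the saddle point the calculation gives a barrier of 27.0 kcal/mol in electronic energy above the reactant at its lowest located minimum at ωB97M-V/def2-TZVP//B3LYP-D3(BJ)/def2-SVP in the gas phase. On the height of the climb, the blind forecast of 27.0 kcal/mol for the barrier in electronic energy above the reactant at its lowest located minimum at ωB97M-V/def2-TZVP//B3LYP-D3(BJ)/def2-SVP in the gas phase came out exactly right, which counts as a hit.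

I go through the kinds of energy next. With vibrations at rest included, going from electronic energy to electronic energy with zero-point energy at B3LYP-D3(BJ)/def2-SVP in the gas phase lowers the barrier, counted from the reactant at its lowest located minimum, by 1.2 kcal/mol. One kind further on, going from electronic energy to enthalpy at B3LYP-D3(BJ)/def2-SVP in the gas phase lowers the barrier, counted from the reactant at its lowest located minimum, by 1.5 kcal/mol.

The free energy of activation is the free energy of the saddle point minus that of the starting point, with thermal and entropic terms counted on both sides.

I find a barrier of 26.9 kcal/mol in free energy (harmonic, 1 atm) above the reactant at its lowest located minimum at ωB97M-V/def2-TZVP//B3LYP-D3(BJ)/def2-SVP in the gas phase. With the low modes treated differently, the result is a barrier of 26.2 kcal/mol in free energy (low modes after Grimme, 1 atm) above the reactant at its lowest located minimum at ωB97M-V/def2-TZVP//B3LYP-D3(BJ)/def2-SVP in the gas phase. At the other standard state I get a barrier of 26.2 kcal/mol in free energy (low modes after Grimme, 1 M) above the reactant at its lowest located minimum at ωB97M-V/def2-TZVP//B3LYP-D3(BJ)/def2-SVP in the gas phase.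

Now the starting point of the count. Following the path back from the saddle point leads to a minimum of its own, and from there I have a barrier of 19.4 kcal/mol in electronic energy above the minimum at the reactant end of the path at ωB97M-V/def2-TZVP//B3LYP-D3(BJ)/def2-SVP in the gas phase.

Last, the two sides of the step: the blind forecast of -24.0 kcal/mol for the reaction energy in electronic energy between the separate, relaxed molecules of the two sides at ωB97M-V/def2-TZVP//B3LYP-D3(BJ)/def2-SVP in the gas phase came out 10.1 kcal/mol too high.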